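Look at the ring in `O=[c:6]1[o:1][c:7](-c2ccc(Cl)cc2)[n:9][s:5]1` and tell me what sits on it. You can count five ring atoms: O1, C6, S5, N9 and C7. C6 carries the carbonyl oxygen and stands between O1 and S5. C7 stands between O1 and N9, and it carries the aryl group.

Now set beside it the partner, `COc1cccc(-[c:7]2[n:9][s:5][c:6](=O)[o:1]2)c1`. What has changed? Only the group on C7. In the 4-chlorophenyl member a chlorine stands para to the bond that joins the aryl ring to C7. In the 3-methoxyphenyl member a methoxy group stands meta to that bond. Neither substituent sits on a reacting atom or next to one; both stand out on the aryl ring.

And what happens to the five-membered ring? The reaction as drawn for the 4-chlorophenyl member is `O=[c:6]1[o:1][c:7](-c2ccc(Cl)cc2)[n:9][s:5]1>>O=[C:6]=[O:1].Clc1ccc([C:7]#[N+:9][S-:5])cc1`. Two bonds break, C7-O1 and S5-C6. Carbon dioxide leaves, and C7, N9 and S5 stay behind as a chain on the aryl group. The 3-methoxyphenyl member breaks the same two bonds.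

What would you expect from the structures alone? The forecaster reasoned that the aryl group could tune the barrier through the electron density it delivers to C7. It thought the meta methoxy group would be a mild withdrawer through the ring. It thought the para chloro group would be a mild net withdrawer as well. The forecaster judged both groups to be remote and weak. The forecaster assumed that the fragmentation would be driven mainly by features shared by the two members. The forecaster concluded that the two barriers would be about the same, with a slight gap between them.

Now the two barriers. What follows is electronic energy at ωB97M-V/def2-TZVP on geometries from B3LYP-D3(BJ)/def2-SVP in the gas phase wherever nothing else is named, with each barrier counted from the reactant at its lowest located minimum. The blind forecast that the two barriers would come out about the same does not hold: the barrier in electronic energy above the reactant at its lowest located minimum at ωB97M-V/def2-TZVP//B3LYP-D3(BJ)/def2-SVP in the gas phase for the 4-chlorophenyl member, 42.0 kcal/mol, is higher than that for the 3-methoxyphenyl member, 40.8 kcal/mol. As for the width of the gap, the blind forecast of 0.4 kcal/mol for the gap between the two barriers in electronic energy above the reactant at its lowest located minimum at ωB97M-V/def2-TZVP//B3LYP-D3(BJ)/def2-SVP in the gas phase came out 0.8 kcal/mol too small. What, then, does the change of group do? The barrier in electronic energy above the reactant at its lowest located minimum at ωB97M-V/def2-TZVP//B3LYP-D3(BJ)/def2-SVP in the gas phase of the 3-methoxyphenyl member lies 1.2 kcal/mol below that of the 4-chlorophenyl member.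

Now look at each transition state. The aryl group stands on C7. The bond to ask about next is C7-O1, then S5-C6. The bond orders are of Wiberg's kind, in the IAO basis and the charges are IAO charges, at B3LYP-D3(BJ)/def2-SVP. How do these two bonds stand against each other? At the transition state of the 4-chlorophenyl member, S5-C6 is less advanced than C7-O1. Turn to the partner: at the transition state of the 3-methoxyphenyl member, S5-C6 is less advanced than C7-O1. And if you set the two members side by side, bond by bond and atom by atom? The two members are about the same in the share of its change in bond order that C7-O1 has made, the share of its change in bond order that S5-C6 has made, the charge on C7, the charge on S5, the charge on C6 and the charge on O1, all at the transition state.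

Where on the path do these saddle points sit? The transition state is late in both members. And where does the step end? The reaction energy in electronic energy between the separate, relaxed molecules of the two sides at ωB97M-V/def2-TZVP//B3LYP-D3(BJ)/def2-SVP in the gas phase for the 4-chlorophenyl member, 22.3 kcal/mol, and that for the 3-methoxyphenyl member, 22.0 kcal/mol, are about the same.

One pair of barriers remains for you to compare. The barrier in electronic energy above the reactant at its lowest located minimum at B3LYP-D3(BJ)/def2-SVP in the gas phase for the 4-chlorophenyl member, 34.2 kcal/mol, and that for the 3-methoxyphenyl member, 33.3 kcal/mol, are about the same.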